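Let us put the step on the board: `COc1ccc([C:4]2=[CH:5][O:8][C@@H:9]2C)cc1>>COc1ccc(/[C:4]([CH:5]=[O:8])=[CH:9]\C)cc1`.

On the left we have a four-membered ring of C4, C5, O8 and C9. C4 carries a para-methoxyphenyl group and C5 carries one hydrogen. C9 holds a methyl group and one hydrogen, and every bond at C9 is drawn single. On the right the ring is gone: C4 carries the same aryl group and the formyl carbon C5, and it is double-bonded to C9, which keeps its methyl group.

The step drawn here, read from left to right, is a four-electron ring opening of a 2H-oxete.

Now the bookkeeping. O8-C9 breaks. O8-C5 rises to a double bond, C4-C9 rises to a double bond, and C5-C4 drops to a single bond. We will want bond orders and charges along the way: the bond orders are of Wiberg's kind, in the IAO basis and the charges are IAO charges, at B3LYP-D3(BJ)/def2-SVP.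

So we have some questions for the board. How long is O8-C9 at the saddle point? How far has it gone in bond order, and where do the other three bonds stand at that moment? Does charge collect on O8 or on C9 as they part?

Take the length. The optimised reactant has O8-C9 measuring 1.48 Å at the reactant end of the path, and next to it stands O8-C9 measuring 1.98 Å at the transition state.

For the bond orders, the calculation has O8-C9 with a bond order of 0.52, and O8-C9 has covered 46% of the way to its product bond order. The other three bonds on our list appear as O8-C5 with a bond order of 1.39, C4-C9 with a bond order of 1.19 and C5-C4 with a bond order of 1.44.

On to the two atoms that part. The reactant has -0.37 e on O8 at the reactant end of the path and 0.12 e on C9. The saddle point has -0.42 e on O8 at the transition state and 0.10 e on C9.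

Where between the two ends does this structure lie? The saddle point is central. Does the path pause anywhere on the way? The path runs in one stage.

How high is the climb, then? Unless something else is named, an energy here is a free energy (low modes after Grimme, 1 M) at ωB97M-V/def2-TZVP on geometries from B3LYP-D3(BJ)/def2-SVP in the gas phase, and a barrier is counted from the minimum at the reactant end of the path. For this ring opening the calculation gives a barrier of 24.5 kcal/mol in free energy (low modes after Grimme, 1 M) above the minimum at the reactant end of the path at ωB97M-V/def2-TZVP//B3LYP-D3(BJ)/def2-SVP in the gas phase.

And where does the step end? At the open-chain product we arrive at a reaction energy of -22.5 kcal/mol in free energy (low modes after Grimme, 1 M) between the minima at the two ends of the path at ωB97M-V/def2-TZVP//B3LYP-D3(BJ)/def2-SVP in the gas phase.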